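Groups first. The step as drawn is `C=[C:7]=[C:4](O)/[N:1]=[CH:2]\C>>C=[C:7]1[N:1]2[C:4]1(O)[CH:2]2C`. C4 carries the hydroxyl group and sits between N1 and C7. C7 carries the terminal methylene, with a double bond on each side of it. C2 carries a methyl group and one hydrogen, and it is doubly bonded to N1. The reactant is an open chain that runs from the methylene carbon through C7, C4 and N1 to C2.

Now the other side, `C=[C:7]1[N:1]2[CH:2](C)[C:4]12O`. Two bonds form: C4-C2 and N1-C7. C4-C7 drops to a single bond, and C2-N1 drops to a single bond. The methylene stays on C7 with its double bond. N1 ends up bonded to three ring carbons, C2, C4 and C7, and C4 keeps its hydroxyl group. The drawn product has two three-membered rings, and they share the C4-N1 bond.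

The saddle point and the minima on both sides were optimised at B3LYP-D3(BJ)/def2-SVP; the other two levels are single points on those geometries. What remains open: how high is the barrier to this double closure at each level, what does the reaction energy come to, and how far apart do the levels put the barrier?

Convention for these notes: barriers are counted from the minimum at the reactant end of the path; unless something else is named they are given in electronic energy, in the gas phase, at B3LYP-D3(BJ)/def2-SVP.

Starting with the level that found the geometries, the closure carries a 60.0 kcal/mol barrier in electronic energy above the minimum at the reactant end of the path at B3LYP-D3(BJ)/def2-SVP in the gas phase. Single points next, one name after the other. The first of them gives a 57.0 kcal/mol barrier in electronic energy above the minimum at the reactant end of the path at M06-2X/def2-TZVP//B3LYP-D3(BJ)/def2-SVP in the gas phase. The second gives a 57.1 kcal/mol barrier in electronic energy above the minimum at the reactant end of the path at ωB97M-V/def2-TZVP//B3LYP-D3(BJ)/def2-SVP in the gas phase.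

Now the reaction energies, in the same sequence of levels. The calculation arrives at a reaction energy of 15.6 kcal/mol in electronic energy between the minima at the two ends of the path at B3LYP-D3(BJ)/def2-SVP in the gas phase. Next in line comes a reaction energy of 9.1 kcal/mol in electronic energy between the minima at the two ends of the path at M06-2X/def2-TZVP//B3LYP-D3(BJ)/def2-SVP in the gas phase. Last stands a reaction energy of 9.8 kcal/mol in electronic energy between the minima at the two ends of the path at ωB97M-V/def2-TZVP//B3LYP-D3(BJ)/def2-SVP in the gas phase.

Back to the barrier: how far does each single point lie from the level of the geometries? In electronic energy in the gas phase, the change from B3LYP-D3(BJ)/def2-SVP to M06-2X/def2-TZVP//B3LYP-D3(BJ)/def2-SVP lowers the barrier, counted from the minimum at the reactant end of the path, by 3.0 kcal/mol. For the remaining level, in electronic energy in the gas phase, the change from B3LYP-D3(BJ)/def2-SVP to ωB97M-V/def2-TZVP//B3LYP-D3(BJ)/def2-SVP lowers the barrier, counted from the minimum at the reactant end of the path, by 2.8 kcal/mol.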